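Which bonds change in the step `[H]/N=[C:7](/C)[C:4](=[O:1])[CH:2]=C>>[O+:1]#[C-:4].[H]/N=[C:7](/C)[CH:2]=C`, how high is its barrier, and what margin belongs on a further step of its class?

In the reactant `[H]/N=[C:7](/C)[C:4](=[O:1])[CH:2]=C` the reacting carbon C4 is a ketone carbon, double-bonded to O1 and set between two carbon neighbours. On one side stands C2, which carries one hydrogen and a double bond to a terminal methylene carbon. On the other side stands C7, an imine carbon that carries a methyl group and a double bond to a nitrogen bearing one hydrogen. The reactant is an open chain and holds no ring.

A carbon-carbon bond forms, two carbon-carbon bonds break and a carbon-oxygen double bond becomes a triple bond: this step and the other members of its class, steps that start from one molecule, taken from two public data sets and computed anew, share this pattern of bonds. Of a structure only the changing bonds, and which of them have an atom in common, decide on membership; 10 non-hydrogen atoms is the largest member's size.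

Here C4-C7 breaks and C4-C2 breaks, and C7-C2 forms. Both broken bonds end at C4, and the new bond joins the two atoms that were its carbon neighbours. C4 ends up bonded to O1 alone, and C4-O1 rises to a triple bond. At the saddle point C2, C4 and C7 form a three-membered ring, with O1 outside it. Two molecules result. One is carbon monoxide, `[C-:4]#[O+:1]`, drawn with a formal positive charge on O1 and a formal negative charge on C4. The other is `[H]/N=[C:7](/C)[CH:2]=C`, in which C7 bears the methyl group, the imine nitrogen and C2, and C2 bears its hydrogen, the methylene carbon and C7.

The two barriers told here count from the minimum at the reactant end of the path; in this class one molecule passes through the saddle point; all at B3LYP-D3(BJ)/def2-SVP, geometries and harmonic frequencies too, as an ideal gas at 298.15 K and 1 atm. To reach a free energy of activation the electronic barrier is corrected for zero-point energy, for thermal enthalpy and, through minus the temperature times its change, for entropy. The electronic barrier of this step, 81.2 kcal/mol, becomes 76.4 kcal/mol in free energy: the correction amounts to -4.8 kcal/mol. Taken alone the entropy term amounts to -0.5 kcal/mol; with one molecule, translation is kept and rotation nearly so, and what changes is vibration. In the 36 steps counted for this class the median correction is -3.1 kcal/mol, four in five from -4.4 kcal/mol to -2.2 kcal/mol; this step's correction lies under that range. On a further step of the class take 3.1 kcal/mol off the electronic barrier and keep a margin of 1.3 kcal/mol: that held in at least four of five counted steps. Tried on this step: 81.2 kcal/mol with 3.1 kcal/mol taken off comes to 78.1 kcal/mol; the calculation gives 76.4 kcal/mol: 1.7 kcal/mol off, outside the margin.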